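Note to self, reading the drawing for what sits at the reacting atoms: `C=C[C:7]#[N+:5][O-:2].COC[C:8]#[N:9]>>C=C[c:7]1[n:5][o:2][c:8](COC)[n:9]1`.

The step drawn here, read from left to right, is a 1,3-dipolar cycloaddition of a nitrile oxide to a nitrile.

On the left, `C=C[C:7]#[N+:5][O-:2]` is the nitrile oxide: a three-atom chain of C7, N5 and O2, with C7 triple-bonded to N5, a formal plus charge on N5 and a formal minus charge on O2. C7 carries a vinyl group, bonded through its inner carbon, and O2 is terminal, with nothing further attached. Its partner `COC[C:8]#[N:9]` is methoxyacetonitrile: C8 is triple-bonded to N9, N9 is terminal, and C8 carries a methoxymethyl group, with a methylene carbon between C8 and the ether oxygen. On the right stands a single neutral molecule, `C=C[c:7]1[n:5][o:2][c:8](COC)[n:9]1`, with a ring of five atoms running C7, N5, O2, C8, N9: two carbons, two nitrogens, one oxygen. The new bonds are C7-N9, joining the nitrile oxide's carbon to the nitrile's nitrogen, and O2-C8, joining the nitrile oxide's oxygen to the nitrile's carbon. Neither triple bond is left on the product side: C7-N5 and N9-C8 are drawn there as ring bonds.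

The two levels differ in how the energy is computed, not in the structures: the geometries are those of B3LYP-D3(BJ)/def2-SVP; reaction energies are differences between the separate, relaxed molecules of the two sides; electronic energies in the gas phase are used throughout. For this step the calculation gives a reaction energy of -55.6 kcal/mol at B3LYP-D3(BJ)/def2-SVP and of -49.6 kcal/mol at B3LYP-D3(BJ)/def2-TZVP; that is a shift of +6.0 kcal/mol. For this class (66 counted steps), the shift has its median at +5.7 kcal/mol; +4.7 kcal/mol to +6.2 kcal/mol holds eight of ten; among those counted, this step lies inside that span. On a further step of the class, the reaction energy at B3LYP-D3(BJ)/def2-TZVP is estimated as the one at B3LYP-D3(BJ)/def2-SVP plus 5.7 kcal/mol, usually to within 1.0 kcal/mol, that span's farthest reach from its median; it is the shift's spread that the margin measures: how near either level comes to the true value is another matter. On this step: -55.6 kcal/mol plus 5.7 kcal/mol gives -49.9 kcal/mol; the calculation at B3LYP-D3(BJ)/def2-TZVP has -49.6 kcal/mol; the difference, 0.3 kcal/mol, is inside the margin.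

How often such an estimate holds was counted on some computed cases of the class; for further cases it may hold less often.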